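`C[C@H:4](C1CCCC1)[C:7](=O)[N:5]=[N+:6]=[N-:2]`

Look at the left-hand side of the reaction before anything else. C4 carries a methyl group, a hydrogen and a cyclopentyl ring, and its fourth bond runs to the carbonyl carbon C7. What else does C7 hold? It holds its oxygen and an azide chain, with N5, N6 and N2 in a row, a formal plus charge on N6 and a formal minus charge on N2. Now write the reaction out: `C[C@H:4](C1CCCC1)[C:7](=O)[N:5]=[N+:6]=[N-:2]>>C[C@H:4](C1CCCC1)[N:5]=[C:7]=O.[N:6]#[N:2]`. The step drawn here, read from left to right, is a Curtius rearrangement.

Which bonds must change? C4-C7 breaks and C4-N5 forms, so the carbon C4 moves its attachment from C7 to N5. N5-N6 breaks as well, and N6 departs with N2 as `N#N`. C7-N5 rises to a double bond and N6-N2 to a triple bond, and you are left with `C[C@@H](N=C=O)C1CCCC1`.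

What is still open? How high is the barrier on the way to the saddle point? Does one saddle point carry one number, or several? And where does the step end in energy? You cannot read these off the structures, so we turn to the calculation.

Fix the convention before any number: barriers are counted from the reactant at its lowest located minimum; unless something else is named they are given in electronic energy, in the gas phase, at ωB97M-V/def2-TZVP//B3LYP-D3(BJ)/def2-SVP. On that footing the calculation finds a barrier of 25.9 kcal/mol in electronic energy above the reactant at its lowest located minimum at ωB97M-V/def2-TZVP//B3LYP-D3(BJ)/def2-SVP in the gas phase.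

Is that the barrier, then? It is one value of it. Keep the geometries, change the level, and what do you get? With the saddle point and the minima on both sides kept as optimised at B3LYP-D3(BJ)/def2-SVP, the barrier in electronic energy above the reactant at its lowest located minimum in the gas phase comes to 33.6 kcal/mol at B3LYP-D3(BJ)/def2-SVP, 28.1 kcal/mol at M06-2X/6-311+G(d,p), 30.5 kcal/mol at M06-2X/6-31G(d), 38.6 kcal/mol at PBE0-D3(BJ)/def2-SVP and 25.9 kcal/mol at ωB97M-V/def2-TZVP.

How far does each of these sit from the level that gave the geometries? Take the shifts one at a time, with the same reference each time. To begin with, set against B3LYP-D3(BJ)/def2-SVP, M06-2X/6-311+G(d,p)//B3LYP-D3(BJ)/def2-SVP lowers the barrier, counted from the reactant at its lowest located minimum, by 5.5 kcal/mol, both in electronic energy in the gas phase. Next, set against B3LYP-D3(BJ)/def2-SVP, M06-2X/6-31G(d)//B3LYP-D3(BJ)/def2-SVP lowers the barrier, counted from the reactant at its lowest located minimum, by 3.1 kcal/mol, both in electronic energy in the gas phase. And for the third, set against B3LYP-D3(BJ)/def2-SVP, PBE0-D3(BJ)/def2-SVP//B3LYP-D3(BJ)/def2-SVP raises the barrier, counted from the reactant at its lowest located minimum, by 5.0 kcal/mol, both in electronic energy in the gas phase.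

Where does the step lead? The step shows a -47.6 kcal/mol reaction energy in electronic energy between the minima at the two ends of the path at B3LYP-D3(BJ)/def2-SVP in the gas phase. The step has a -55.5 kcal/mol reaction energy in electronic energy between the minima at the two ends of the path at ωB97M-V/def2-TZVP//B3LYP-D3(BJ)/def2-SVP in the gas phase.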